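A: The pyrimidine ring, with its pyridine ring, propyl chain and hydroxyl group, comes through this step untouched: `[RhH:4]<-1(<-[C-:1]#[O+])(<-[C-]#[O+])(<-[P](C(C)(C)C)(C(C)(C)C)C(C)(C)C)<-[CH:3]([C@H](c2c(O)nc(-c3ccccn3)nc2CCC)C)=[CH2:5]1>>[Rh:4]([C@H:3]([C@@H](C)c1c(CCC)nc(-c2ncccc2)nc1O)[CH3:5])(<-[C-:1]#[O+])(<-[P](C(C)(C)C)(C(C)(C)C)C(C)(C)C)<-[C-]#[O+]`

B: The step is an insertion of an alkene into a rhodium-hydrogen bond that gives the branched alkyl. In the drawing C5-H4 forms while Rh4-H4 and Rh4-C5 break.

A: The ligands of Rh4 at the start include tri-tert-butylphosphine and two carbon monoxide ligands, and H4 and the alkene C3-C5 sit on the metal as well. The source of both geometries and energies is OrbMol v2, which is a neural network potential. At the start the alkene lies across the line from Rh4 to H4, so its turn is part of the climb.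

B: This is one step of the cycle, from a complex treated as formed. Forms with the ligands rearranged were not computed. What did the forecast say for the barrier?

A: The forecaster had a note on the starting form, the drawing and the kind of step, and no number.

B: The forecaster reasoned that the carbon monoxide ligands pulled electron density from the metal, which made H4 less hydridic and weakened back-donation to the alkene. The alkene therefore seemed loosely held, and the forecaster judged its turn into line with Rh4-H4 cheap. The forecaster also saw crowding rise at the top of the barrier, as the branched alkyl on C3 carried a secondary group bearing the pyrimidine right beside the large phosphine. Against that, the forecaster weighed the strain the phosphine already imposed on the starting form, the relief of an alkyl with fewer neighbours on the metal, and the open approach of H4 to unhindered C5. On balance the forecaster pictured a moderate barrier, a little above that of a simple unhindered insertion. The forecaster imagined the top of the barrier as a compact ring of Rh4, H4, C5 and C3, with H4 shared between Rh4 and C5, and reached somewhat early to central. Rh4-H4 was thought to stretch only a little past a normal hydride, with C5-H4 still long.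

A: OrbMol v2 was fitted to ωB97M-V/def2-TZVPD; a small network taught at that level on similar steps corrected the electronic energies. Zero-point energy is not part of the electronic energies, while a hydrogen moves in this step. The zero is the first minimum, in gas-phase electronic energy. The step climbs a 16.9 kcal/mol barrier. A single starting conformer stands behind the barrier. The end minus the start comes to -0.2 kcal/mol, and the two count as level. The guess of 13.0 kcal/mol for the barrier ended up 3.9 kcal/mol too low.

B: How far had H4 travelled at the top of the barrier?

A: Rh4-H4 passes from 1.54 Å in the starting form to 1.60 Å at the top of the barrier. The forecast of 1.62 Å for Rh4-H4 at the saddle point ended up 0.02 Å too long. At the top of the barrier C5-H4 is 1.62 Å, in the final form 1.09 Å. The guess of 1.68 Å for C5-H4 at the transition state ended up 0.06 Å too long.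

B: What about the rest of the ring of atoms around H4?

A: At the top of the barrier Rh4-C5 measures 2.23 Å, and Rh4-C3 is 2.13 Å at the top of the barrier. C3-C5 is 1.43 Å at the top of the barrier, against 1.39 Å in the starting form and 1.53 Å in the final form. The angle C3-Rh4-H4 is 74° at the top of the barrier, and the angle Rh4-H4-C5 measures 88° at the top of the barrier.

B: And the carbon monoxide ligand on Rh4?

A: Rh4-C1 is 1.92 Å in the starting form and 1.94 Å at the top of the barrier.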